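The question is how high the barrier of this step stands and how its number moves with the kind of energy, the level of theory and the solvent.

The groups around the reacting atoms can be read off `O=C[C:9]#[N+:3][S-:6].CO[C:2]1=[CH:8]CCCC1=O>>CO[C@@:2]12C(=O)CCC[C@@H:8]1[S:6][N:3]=[C:9]2C=O`: a formyl group is bonded to C9, C9 is triple-bonded to N3, and N3, with a positive formal charge, carries S6 with a negative one. The second molecule is a ketone with a six-membered ring. C2 bears a methoxy group, stands next to the ketone carbon and is double-bonded to C8, which carries one hydrogen. The bonds C9-C2 and S6-C8 form, C9-N3 drops from a triple to a double bond, and C2-C8 drops to a single bond. The product has a five-membered ring fused to the six-membered ketone ring. As drawn, from left to right, this step is a 1,3-dipolar cycloaddition of a nitrile sulfide to an alkene.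

From these structures one would expect the formyl group on C9 to lower the dipole's unoccupied orbital and to pair well with the alkene bearing the methoxy group. The forecaster pictured a strongly asynchronous saddle point, which should lower the barrier. Against this, C2 would have to become a fully substituted carbon, and the ring alkene would have to pyramidalize. The forecaster judged that the high energy of the nitrile sulfide outweighed this cost. For the reaction energy the forecaster reasoned that two pi bonds would give way to two sigma bonds and that the dipole would lose its charge separation. It expected some cost from the lost conjugation between alkene and ketone and from the new ring junction. The forecaster still expected a strongly downhill step from a dipole of such high energy.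

What follows is electronic energy at ωB97M-V/def2-TZVP on geometries from B3LYP-D3(BJ)/def2-SVP in the gas phase wherever nothing else is named, with each barrier counted from the separated molecules. The calculation gives an 8.6 kcal/mol barrier in electronic energy above the separated molecules at ωB97M-V/def2-TZVP//B3LYP-D3(BJ)/def2-SVP in the gas phase. The blind forecast of 14.0 kcal/mol for the barrier in electronic energy above the separated molecules at ωB97M-V/def2-TZVP//B3LYP-D3(BJ)/def2-SVP in the gas phase was 5.4 kcal/mol too high.

Zero-point energy is the first correction, and with it the step has a 9.2 kcal/mol barrier in electronic energy with zero-point energy above the separated molecules at ωB97M-V/def2-TZVP//B3LYP-D3(BJ)/def2-SVP in the gas phase. Enthalpy brings an 8.9 kcal/mol barrier in enthalpy above the separated molecules at ωB97M-V/def2-TZVP//B3LYP-D3(BJ)/def2-SVP in the gas phase. Free energy opens with a 22.2 kcal/mol barrier in free energy (harmonic, 1 atm) above the separated molecules at ωB97M-V/def2-TZVP//B3LYP-D3(BJ)/def2-SVP in the gas phase. The treatment of the low modes then gives a 22.9 kcal/mol barrier in free energy (low modes after Grimme, 1 atm) above the separated molecules at ωB97M-V/def2-TZVP//B3LYP-D3(BJ)/def2-SVP in the gas phase. The standard state of a free energy is the reference concentration of each dissolved species to which the value refers. Changing the standard state yields a 20.3 kcal/mol barrier in free energy (harmonic, 1 M) above the separated molecules at ωB97M-V/def2-TZVP//B3LYP-D3(BJ)/def2-SVP in the gas phase. The low-mode version of that figure is a 21.0 kcal/mol barrier in free energy (low modes after Grimme, 1 M) above the separated molecules at ωB97M-V/def2-TZVP//B3LYP-D3(BJ)/def2-SVP in the gas phase.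

The level of theory comes next. Keeping the structures of the saddle point and of the minima on both sides as B3LYP-D3(BJ)/def2-SVP gave them, the barrier in electronic energy above the separated molecules in the gas phase is 3.8 kcal/mol at B3LYP-D3(BJ)/def2-SVP, 15.9 kcal/mol at B3LYP/6-31G(d), 3.5 kcal/mol at B3LYP-D3(BJ)/6-31G(d), 8.0 kcal/mol at M06-2X/6-311+G(d,p) and 8.6 kcal/mol at ωB97M-V/def2-TZVP. Taken one at a time, going from B3LYP-D3(BJ)/def2-SVP to B3LYP/6-31G(d)//B3LYP-D3(BJ)/def2-SVP, in electronic energy in the gas phase, raises the barrier, counted from the separated molecules, by 12.1 kcal/mol. Next, going from B3LYP-D3(BJ)/def2-SVP to B3LYP-D3(BJ)/6-31G(d)//B3LYP-D3(BJ)/def2-SVP, in electronic energy in the gas phase, moves the barrier, counted from the separated molecules, by 0.4 kcal/mol, which counts as about the same. Then, going from B3LYP-D3(BJ)/def2-SVP to M06-2X/6-311+G(d,p)//B3LYP-D3(BJ)/def2-SVP, in electronic energy in the gas phase, raises the barrier, counted from the separated molecules, by 4.2 kcal/mol.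

Solvent comes last. Going from the gas phase to a conductor-like polarizable continuum model of acetonitrile at B3LYP-D3(BJ)/def2-SVP, in electronic energy, raises the barrier, counted from the separated molecules, by 3.8 kcal/mol. Alongside it, going from the gas phase to the SMD (solvation model based on density) continuum model of acetonitrile at B3LYP-D3(BJ)/def2-SVP, in electronic energy, raises the barrier, counted from the separated molecules, by 4.5 kcal/mol. A second solvent enters next: going from the gas phase to a conductor-like polarizable continuum model of toluene at B3LYP-D3(BJ)/def2-SVP, in electronic energy, raises the barrier, counted from the separated molecules, by 1.9 kcal/mol. Beside that, going from the gas phase to the SMD (solvation model based on density) continuum model of toluene at B3LYP-D3(BJ)/def2-SVP, in electronic energy, raises the barrier, counted from the separated molecules, by 3.6 kcal/mol.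

Where does the step lead? The path closes with a reaction energy of -37.2 kcal/mol in electronic energy between the minima at the two ends of the path at ωB97M-V/def2-TZVP//B3LYP-D3(BJ)/def2-SVP in the gas phase. It also shows a reaction energy of -24.7 kcal/mol in electronic energy between the minima at the two ends of the path at B3LYP-D3(BJ)/def2-SVP in the gas phase. The step has a reaction energy of -51.4 kcal/mol in electronic energy between the separate, relaxed molecules of the two sides at ωB97M-V/def2-TZVP//B3LYP-D3(BJ)/def2-SVP in the gas phase. The blind forecast of -48.0 kcal/mol for the reaction energy in electronic energy between the separate, relaxed molecules of the two sides at ωB97M-V/def2-TZVP//B3LYP-D3(BJ)/def2-SVP in the gas phase was 3.4 kcal/mol too high.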